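`c1ccc(O[C:5]([CH:7]=[C:3]=[O:2])=[O:8])cc1.C[CH:6]=[O:4]`

C3 is the ketene carbon: it carries O2 and sits next to C7. C7 is joined to C5, the ester carbon, which carries O8 and the phenoxy group. In acetaldehyde, C6 carries a methyl group and is double-bonded to O4. The step as drawn is `c1ccc(O[C:5]([CH:7]=[C:3]=[O:2])=[O:8])cc1.C[CH:6]=[O:4]>>C[C@@H:6]1[O:8][C:5](Oc2ccccc2)=[CH:7][C:3](=[O:2])[O:4]1`.

As drawn, from left to right, this step is a [4+2] cycloaddition of an alpha-oxoketene with a carbonyl compound to a 1,3-dioxin-4-one.

Two bonds form, O8-C6 and C3-O4. C5-C7 rises to a double bond, and O8-C5, C7-C3 and C6-O4 each drop to a single bond. The phenoxy group stays on C5, and the product holds a six-membered ring.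

The forecaster reasoned that the reacting centres were strongly polarised and that the step should be easy. C3 was thought to be highly electrophilic, and the lone pair of O4 should reach it readily. O8 should close onto C6, which the methyl group would make only mildly less electrophilic. For the overall energy, the forecaster reasoned that two new carbon-oxygen bonds in exchange for two pi bonds should make the step clearly downhill. It expected the enol ether arrangement to cost something against a simple ester.

Now for the numbers, and the level is ωB97M-V/def2-TZVP//B3LYP-D3(BJ)/def2-SVP in the gas phase and the energies are given in electronic energy, unless something else is named; a barrier is counted from the separated molecules. The calculation gives a barrier of 3.3 kcal/mol in electronic energy above the separated molecules at ωB97M-V/def2-TZVP//B3LYP-D3(BJ)/def2-SVP in the gas phase. The blind forecast of 12.0 kcal/mol for the barrier in electronic energy above the separated molecules at ωB97M-V/def2-TZVP//B3LYP-D3(BJ)/def2-SVP in the gas phase was 8.7 kcal/mol too high.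

That figure is bare electronic energy, and a chemist at the bench works with other kinds. Zero-point energy is the vibrational energy that a molecule keeps even at absolute zero. With that term included, the saddle point stands at a barrier of 5.5 kcal/mol in electronic energy with zero-point energy above the separated molecules at ωB97M-V/def2-TZVP//B3LYP-D3(BJ)/def2-SVP in the gas phase. Next comes a barrier of 4.6 kcal/mol in enthalpy above the separated molecules at ωB97M-V/def2-TZVP//B3LYP-D3(BJ)/def2-SVP in the gas phase. The free energy count brings a barrier of 18.5 kcal/mol in free energy (harmonic, 1 atm) above the separated molecules at ωB97M-V/def2-TZVP//B3LYP-D3(BJ)/def2-SVP in the gas phase. Handling the low modes the other way brings a barrier of 18.7 kcal/mol in free energy (low modes after Grimme, 1 atm) above the separated molecules at ωB97M-V/def2-TZVP//B3LYP-D3(BJ)/def2-SVP in the gas phase. Changing the standard state brings a barrier of 16.6 kcal/mol in free energy (harmonic, 1 M) above the separated molecules at ωB97M-V/def2-TZVP//B3LYP-D3(BJ)/def2-SVP in the gas phase. Making both changes brings a barrier of 16.8 kcal/mol in free energy (low modes after Grimme, 1 M) above the separated molecules at ωB97M-V/def2-TZVP//B3LYP-D3(BJ)/def2-SVP in the gas phase.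

The count can also start from a second place. The calculation has a barrier of 9.9 kcal/mol in electronic energy above the complex of the two partners at ωB97M-V/def2-TZVP//B3LYP-D3(BJ)/def2-SVP in the gas phase. The same saddle point also shows a barrier of 15.2 kcal/mol in free energy (harmonic, 1 atm) above the complex of the two partners at ωB97M-V/def2-TZVP//B3LYP-D3(BJ)/def2-SVP in the gas phase. Counted from the complex of the two partners the barrier in electronic energy at B3LYP-D3(BJ)/def2-SVP in the gas phase is 7.8 kcal/mol higher than counted from the separated molecules. Keep basis-set superposition in mind: with a double-zeta basis, partners that sit close use each other's basis functions, so the complex and the saddle point both come out a few kcal/mol too low relative to the separated molecules.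

That leaves where the step leads. The path has a -14.4 kcal/mol reaction energy in electronic energy between the minima at the two ends of the path at ωB97M-V/def2-TZVP//B3LYP-D3(BJ)/def2-SVP in the gas phase. The same path has a -14.2 kcal/mol reaction energy in electronic energy between the minima at the two ends of the path at B3LYP-D3(BJ)/def2-SVP in the gas phase. The two sides have a -21.1 kcal/mol reaction energy in electronic energy between the separate, relaxed molecules of the two sides at ωB97M-V/def2-TZVP//B3LYP-D3(BJ)/def2-SVP in the gas phase. The blind forecast of -28.0 kcal/mol for the reaction energy in electronic energy between the separate, relaxed molecules of the two sides at ωB97M-V/def2-TZVP//B3LYP-D3(BJ)/def2-SVP in the gas phase was 6.9 kcal/mol too low.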